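Let us begin at the reactant end of the path, with the left-hand structure exactly as drawn, and I want you to read it with me, atom by atom. Here is the whole step: `C[B@H-:4](c1ccco1)[N+:9](C)=[CH2:2]>>C[B:4](c1ccco1)[N:9](C)[CH3:2]`. As drawn, from left to right, this step is a hydride shift from boron to carbon in the Lewis adduct of a borane and an imine. The step starts from the Lewis adduct of the borane and the imine, and the B-N bond stays; the saddle point and the path are computed here for that adduct alone, in the gas phase. One word of language for what comes: by bond order is meant the Wiberg bond order in the IAO basis.

Start with the left-hand structure and take B4. You will find four groups on it: a methyl group, a furan ring, H4 and N9. The furan ring has five atoms, one of them oxygen, and it is joined through the carbon next to that oxygen. Now go to N9. It carries a methyl group, it is bonded to B4, and a double bond joins it to C2, a methylene end. The drawing gives B4 a formal negative charge and N9 a formal positive charge.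

Now the right-hand structure. The former H4 is bonded to C2 there, so C2 has become a second methyl group on N9. B4 keeps its methyl group, its furan ring and N9, which leaves it with three neighbours, and neither B4 nor N9 carries a formal charge any more. So you can name the drawn changes: H4-C2 forms, B4-H4 breaks, and C2-N9 drops to a single bond. B4-N9 is drawn as a single bond on both sides.

To walk the path you need one convention for its energies: unless something else is named, barriers are counted from the minimum at the reactant end of the path and given in electronic energy, in the gas phase, at B3LYP-D3(BJ)/def2-SVP. Keep your eye on B4-H4 and H4-C2: at 1% of the stretch of the path in which the bonds change, the electronic energy at B3LYP-D3(BJ)/def2-SVP in the gas phase is 28.5 kcal/mol above the minimum at the reactant end of the path, with H4-C2 at 2.11 Å (bond order 0.04), B4-H4 at 1.23 Å (0.87).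

How high is the top of the climb? The calculation gives a 30.1 kcal/mol barrier at B3LYP-D3(BJ)/def2-SVP in the gas phase, in electronic energy, above the minimum at the reactant end of the path. Right beside it stands a 29.2 kcal/mol barrier at ωB97M-V/def2-TZVP//B3LYP-D3(BJ)/def2-SVP in the gas phase, in electronic energy, above the minimum at the reactant end of the path.

Where on the stretch does the transition state lie? 23% of the stretch of the path in which the bonds change lies before the transition state. And how far have the bond changes come there? Judged by how far the bond changes have come at the transition state, 16% on average (under 40% early, over 60% late), the transition state is early; the per cent of the stretch says where it lies on the way, which is another measure. The path has a single stage.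

Now, on the other side of the barrier, look again at H4-C2 and B4-H4: at 76% of the stretch of the path in which the bonds change, the electronic energy at B3LYP-D3(BJ)/def2-SVP in the gas phase is 9.4 kcal/mol above the minimum at the reactant end of the path, with H4-C2 at 1.15 Å (bond order 0.79), B4-H4 at 1.73 Å (0.12). At 76% of that stretch the path is not yet at its end: the energy there lies 43.4 kcal/mol above the minimum at the product end of the path. The calculation puts the step at a -34.0 kcal/mol reaction energy at B3LYP-D3(BJ)/def2-SVP in the gas phase, in electronic energy, between the minima at the two ends of the path.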